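`COC[C@H:3](C)[C:1](=O)[N:4]=[N+:7]=[N-:8]>>COC[C@H:3](C)[N:4]=[C:1]=O.[N:7]#[N:8]`

`C[Si](C)(C)O[C@H:3](C)[C:1](=O)[N:4]=[N+:7]=[N-:8]>>C[Si](C)(C)O[C@H:3](C)[N:4]=[C:1]=O.[N:7]#[N:8]`

The two reactions drawn here belong to one class: read from left to right, each is a Curtius rearrangement.

The single change between the two structures stands on C3: the methoxymethyl member carries a methoxymethyl group there, bound through its methylene carbon, and the trimethylsiloxy member carries a trimethylsiloxy group, bound through its oxygen atom. The other substituents of C3 are common to both members: one hydrogen, one methyl group and the carbonyl carbon C1. Each reactant is an acyl azide. C1 bears a doubly bonded oxygen and the azide chain of N4, N7 and N8, with N4 singly bonded to C1 and doubly bonded to N7. In both reactions one bond forms and two break: C3-N4 forms, C3-C1 breaks and N4-N7 breaks. The changed group is attached directly to C3, an atom that loses one bond and gains another. C1-N4 rises to a double bond, and C1 keeps its doubly bonded oxygen, which gives an isocyanate with N4 attached to C3. The second product of each reaction is molecular nitrogen, made up of N7 and N8 joined by a triple bond.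

Two barriers that lie 1.0 kcal/mol or less apart count as too close to call; both members' barriers are counted from the reactant at its lowest located minimum; the numbers compared are electronic energies at B3LYP-D3(BJ)/def2-SVP; one set of geometries, from the gas phase, serves both media.

The methoxymethyl member's barrier stands at 35.7 kcal/mol and the trimethylsiloxy member's at 32.9 kcal/mol in the gas phase; between the two lies a gap of 2.8 kcal/mol, the trimethylsiloxy member being the lower.

In a conductor-like polarizable continuum model of acetonitrile the barrier is 34.2 kcal/mol for the methoxymethyl member and 32.3 kcal/mol for the trimethylsiloxy member; the gap is 1.9 kcal/mol, and the lower barrier is the trimethylsiloxy member's.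

The barriers move by -1.5 kcal/mol for the methoxymethyl member and by -0.6 kcal/mol for the trimethylsiloxy member between the gas phase and the conductor-like model of acetonitrile; with its sign, as the trimethylsiloxy member's barrier less the methoxymethyl member's, the gap reads -2.8 kcal/mol and then -1.9 kcal/mol: a move of 0.9 kcal/mol.

For the 238 pairs counted in this class, which 183 reactions make up, barriers move by 1.4 kcal/mol in the median, gaps by 0.3 kcal/mol, each taken without its sign; in eight of ten pairs the gap moves by 0.7 kcal/mol at most; taken over the 100 pairs whose gap is called in the gas phase: the same order in the conductor-like model of acetonitrile in 85, the other order in none, too close to call in 15; this pair is one of those counted.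

If a further pair of this class is in question, the gap in the conductor-like model of acetonitrile is usually found within 0.7 kcal/mol of the gap in the gas phase; the barriers themselves move at least twice as far: 1.4 kcal/mol in the median against 0.3 kcal/mol; none of these numbers says how accurate the continuum model is.

With 0.9 kcal/mol, the move of this pair's gap lies beyond the allowance of 0.7 kcal/mol; the pair's order holds: the trimethylsiloxy member has the lower barrier in the gas phase and in the conductor-like model of acetonitrile.

How often such an estimate holds was counted on some computed cases of the class; for further cases it may hold less often.

On the same geometries the more reliable ωB97M-V/def2-TZVP gives gas-phase barriers of 27.9 kcal/mol for the methoxymethyl member and 26.7 kcal/mol for the trimethylsiloxy member. In acetonitrile, by the same solvent shifts as above, they become 26.4 kcal/mol for the methoxymethyl member and 26.1 kcal/mol for the trimethylsiloxy member, so there the two barriers are too close to rank.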